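Two bonds have to be made in `Cl[C:6](=[CH2:4])[CH:7]=[O:1].C/[CH:5]=[CH:3]/Sc1ccccc1>>C[C@@H:5]1[CH2:4][C:6](Cl)=[CH:7][O:1][C@H:3]1Sc1ccccc1`: C4-C5 and O1-C3. Read off the drawing, C4 is the methylene end of the molecule that carries chlorine, and C5 is the alkene carbon with the methyl group. O1 is the carbonyl oxygen of that same molecule, and C3 is the alkene carbon with the sulfur and its phenyl ring. The bonds already present have to change as well. C4-C6 drops to a single bond. C7-O1 drops to a single bond. C5-C3 drops to a single bond. C6-C7 rises to a double bond. The chlorine stays on C6, and the sulfur stays on C3.

As drawn, from left to right, this step is a hetero-Diels-Alder reaction of a heterodiene with an alkene. The group on the alkene carbon without the donor sits under the heterodiene's two inner atoms, and the donor group on the alkene points away from them. At the saddle point the reacting atoms form a ring of six atoms, and the shape is endo, with methyl as the reference group. That saddle point and the minima on both sides were optimised at B3LYP-D3(BJ)/def2-SVP in the gas phase, and every other level named below is a single point on those geometries.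

How high is the barrier at the level of the geometry? What do the other levels give for this same saddle point? How far does each value stand from the one at the level of the geometry?

Unless something else is named, barriers are counted from the separated molecules and given in electronic energy, in the gas phase, at B3LYP-D3(BJ)/def2-SVP. The calculation opens the series with a barrier of 9.0 kcal/mol at B3LYP-D3(BJ)/def2-SVP in the gas phase, in electronic energy, above the separated molecules. The second basis set for that functional brings a barrier of 9.4 kcal/mol at B3LYP-D3(BJ)/6-31G(d)//B3LYP-D3(BJ)/def2-SVP in the gas phase, in electronic energy, above the separated molecules. The next functional appears with two basis sets, and its entry on the first is a barrier of 7.5 kcal/mol at PBE0-D3(BJ)/def2-SVP//B3LYP-D3(BJ)/def2-SVP in the gas phase, in electronic energy, above the separated molecules. Its entry on the second is a barrier of 10.9 kcal/mol at PBE0-D3(BJ)/def2-TZVP//B3LYP-D3(BJ)/def2-SVP in the gas phase, in electronic energy, above the separated molecules. Two further functionals complete the series, each with one basis set. The third functional gives a barrier of 17.1 kcal/mol at M06-2X/def2-TZVP//B3LYP-D3(BJ)/def2-SVP in the gas phase, in electronic energy, above the separated molecules. The fourth gives a barrier of 18.2 kcal/mol at ωB97X-D/def2-TZVP//B3LYP-D3(BJ)/def2-SVP in the gas phase, in electronic energy, above the separated molecules.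

Now the reaction energies, in the same order of levels. The computed series opens with a reaction energy of -32.8 kcal/mol at B3LYP-D3(BJ)/def2-SVP in the gas phase, in electronic energy, between the separate, relaxed molecules of the two sides. Next stands a reaction energy of -32.2 kcal/mol at B3LYP-D3(BJ)/6-31G(d)//B3LYP-D3(BJ)/def2-SVP in the gas phase, in electronic energy, between the separate, relaxed molecules of the two sides. The third entry is a reaction energy of -41.4 kcal/mol at PBE0-D3(BJ)/def2-SVP//B3LYP-D3(BJ)/def2-SVP in the gas phase, in electronic energy, between the separate, relaxed molecules of the two sides. The fourth entry is a reaction energy of -35.0 kcal/mol at PBE0-D3(BJ)/def2-TZVP//B3LYP-D3(BJ)/def2-SVP in the gas phase, in electronic energy, between the separate, relaxed molecules of the two sides. The fifth entry is a reaction energy of -32.5 kcal/mol at M06-2X/def2-TZVP//B3LYP-D3(BJ)/def2-SVP in the gas phase, in electronic energy, between the separate, relaxed molecules of the two sides. The series ends with a reaction energy of -29.9 kcal/mol at ωB97X-D/def2-TZVP//B3LYP-D3(BJ)/def2-SVP in the gas phase, in electronic energy, between the separate, relaxed molecules of the two sides.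

What remains is the distance of each barrier from the value at the level of the geometry, taken in the same order. For the second basis set of the opening functional, in electronic energy in the gas phase, the change from B3LYP-D3(BJ)/def2-SVP to B3LYP-D3(BJ)/6-31G(d)//B3LYP-D3(BJ)/def2-SVP moves the barrier, counted from the separated molecules, by 0.4 kcal/mol: the two values count as about the same. For the next functional on its first basis set, in electronic energy in the gas phase, the change from B3LYP-D3(BJ)/def2-SVP to PBE0-D3(BJ)/def2-SVP//B3LYP-D3(BJ)/def2-SVP lowers the barrier, counted from the separated molecules, by 1.5 kcal/mol. On its second basis set, in electronic energy in the gas phase, the change from B3LYP-D3(BJ)/def2-SVP to PBE0-D3(BJ)/def2-TZVP//B3LYP-D3(BJ)/def2-SVP raises the barrier, counted from the separated molecules, by 1.9 kcal/mol. For the third functional, in electronic energy in the gas phase, the change from B3LYP-D3(BJ)/def2-SVP to M06-2X/def2-TZVP//B3LYP-D3(BJ)/def2-SVP raises the barrier, counted from the separated molecules, by 8.1 kcal/mol. For the fourth, in electronic energy in the gas phase, the change from B3LYP-D3(BJ)/def2-SVP to ωB97X-D/def2-TZVP//B3LYP-D3(BJ)/def2-SVP raises the barrier, counted from the separated molecules, by 9.2 kcal/mol.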